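Which bonds have to be made and broken in `CCC(=O)[C:1](COC/[CH:7]=[CH:9]/[CH:6]=[CH2:8])=[CH2:4]>>CCC(=O)[C@@:1]12COC[C@H:7]1[CH:9]=[CH:6][CH2:8][CH2:4]2`?

As drawn, from left to right, this step is an intramolecular Diels-Alder reaction.

C8-C4 and C7-C1 are the two bonds to be made, each a new carbon-carbon single bond. The bonds given up lie within the three carbon-carbon double bonds of the reactant. C8-C6 drops to a single bond. C9-C7 drops to a single bond. C4-C1 drops to a single bond. Between these, C6-C9 rises to a double bond, the one double bond of the new ring.

What is the molecule on the left? It is a single open chain. The conjugated diene runs from C8 through C6 and C9 to C7, and the double bond C4-C1 stands at the other end of the chain. A tether of two methylene groups around an ether oxygen links C7 to C1.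

What sits at the reacting atoms? C8 and C4 are methylene ends. C7 bears one hydrogen. C1 bears the carbonyl carbon of an ethyl ketone.

What is the molecule on the right? It is a single bicyclic ketone: a six-membered carbocycle fused to a five-membered ring that holds the ether oxygen. The two rings share the new bond C7-C1, and both of its atoms are drawn as stereocentres, with C1 quaternary.

The class is one in which one molecule becomes another; for both reaction energies the reactant side's energy is taken off the product side's: a difference between the reactant and the product, each at its lowest located minimum; everything here is at B3LYP-D3(BJ)/def2-SVP in the gas phase, the geometries and harmonic frequencies too; each species counts as an ideal gas at 1 atm, 298.15 K. The electronic reaction energy of this step, -27.5 kcal/mol, becomes -19.6 kcal/mol in free energy: the correction amounts to +7.9 kcal/mol. Zero-point energy and thermal enthalpy give +2.1 kcal/mol of the correction, the entropy term +5.8 kcal/mol. Over 14,077 computed steps of every class in which one molecule becomes another (up to 26 non-hydrogen atoms), the corrections have their median at 0.0 kcal/mol; -1.7 kcal/mol to +2.8 kcal/mol holds four in five; for any such step of a class not counted here the electronic reaction energy stands as the estimate; margin 2.8 kcal/mol. For the 360 steps counted in this class alone the correction has a median of +7.5 kcal/mol and spans +6.3 kcal/mol to +9.1 kcal/mol in four cases of five; this step's own correction lies inside that range. The class's rule gives a further step's reaction energy in free energy as its electronic reaction energy plus 7.5 kcal/mol, give or take 1.6 kcal/mol, as far as that range reaches from the median; the margins told here describe the correction's spread, not the reaction energy's accuracy. Here the rule by the count of molecules leaves -27.5 kcal/mol as it stands, and the calculation gives -19.6 kcal/mol: a gap of 7.9 kcal/mol, outside that rule's margin of 2.8 kcal/mol. Worked with the class's median, -27.5 kcal/mol plus 7.5 kcal/mol comes to -20.0 kcal/mol, 0.4 kcal/mol from the computed -19.6 kcal/mol, inside the class's margin of 1.6 kcal/mol; the nearer estimate is the class's.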